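Student: I have a sulfur oxide with a methylene end and a fluorinated alkyne here; what happens between them, and how high is the barrier?

Tutor: Let us start with the drawing: `[CH2:7]=[S+:1][O-:2].C[C:4]#[C:6]C(F)F>>C[C:4]1=[C:6](C(F)F)[O:2][S:1][CH2:7]1`. On the left stands a chain of three atoms: the methylene carbon C7, the sulfur S1 and the oxygen O2. C7 is joined to S1 by a double bond and bears two hydrogens. S1 carries a formal positive charge, and O2 carries a formal negative charge and has S1 as its only neighbour. The two ends of the chain are therefore C7 and O2.

Now take the second molecule, an alkyne with a triple bond between C4 and C6. A methyl group sits on C4, and a difluoromethyl group sits on C6. That group's carbon carries two fluorines and one hydrogen. The two carbons of the triple bond differ, so the drawn product has to tell us which end of the chain meets which carbon.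

So read the right-hand side. C7 is bonded to C4, the carbon with the methyl group, and O2 is bonded to C6, the carbon with the difluoromethyl group. Two bonds form here: C7-C4 and O2-C6. In the same step, C7-S1 drops to a single bond and C4-C6 drops to a double bond. Sulfur and oxygen stay linked, C7 keeps its two hydrogens, and every atom of both molecules is still present. The drawn product carries no formal charges. It is a ring of five atoms, running C4, C6, O2, S1, C7 and back to C4, with the methyl group still on C4 and the difluoromethyl group still on C6. At the saddle point of this step, the reacting atoms form a ring of five atoms as well.

Each number in a solvent rests on single points at the gas-phase geometries, in electronic energy at B3LYP-D3(BJ)/def2-SVP, and is set against the gas phase; the barrier is counted from the complex of the two partners; up to 0.5 kcal/mol counts as about the same. For this step the calculation finds a barrier of 18.9 kcal/mol in the gas phase. For acetonitrile, the conductor-like model raises the barrier by 1.1 kcal/mol; SMD leaves it unchanged to the tenth of a kcal/mol: the second counts as about the same as in the gas phase. For toluene, the conductor-like model raises the barrier by 0.6 kcal/mol; SMD lowers it by 0.3 kcal/mol: the second counts as about the same as in the gas phase. Between the two solvents in the conductor-like model the barrier differs by 0.5 kcal/mol, which counts as about the same. The charges are IAO charges. The labelled atoms are C7, S1 and O2 of the chain and C4 and C6 of the alkyne: at them C7-C4 and O2-C6 form, C7-S1 drops to a single bond, and C4-C6 drops to a double bond. Signs aside, the labelled atoms bear 0.47 e less charge at the transition state than at the reactant end of the path. In every 100 steps computed alike whose labelled atoms bear over 0.10 e less charge, signs aside, at the transition state, acetonitrile in the conductor-like model lowers the barrier in 30, raises it in 35 and leaves it about the same in 35: this step belongs to the 35 with the higher barrier; in SMD acetonitrile leaves this step's barrier about the same. With the geometries unchanged, a better level, ωB97M-V/def2-TZVP, gives this step a gas-phase barrier of 26.1 kcal/mol.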